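Bonds first, and here is the step to read them on: `[Au+:2]<-1(<-[P:5](C(C)C)(C(C)C)C(C)C)<-[C:1](C)#[C:4]1c1cc(S(=O)(=O)NC(=O)c2ccc([N+](=O)[O-])cc2)ccc1[NH2:3]>>[Au:2](<-[P:5](C(C)C)(C(C)C)C(C)C)[C:4]1=[C:1](C)[NH2+:3]c2ccc(cc21)S(NC(c1ccc(cc1)[N+](=O)[O-])=O)(=O)=O`

As the drawing has it, C1-N3 forms, and Au2-C1 breaks. The step is the closure of a five-membered ring by a neighbouring heteroatom on a gold-bound alkyne. Arrows in the drawing mark ligand atoms that lend electrons to the metal, and arrows from neighbouring carbons stand together for one side-on hold. The neural network potential OrbMol v2 provided both energies and geometries. In the starting complex Au2 carries triisopropylphosphine.

Now a look at the rest of the drawing. C1 and C4 are the alkyne carbons that share the side-on hold on Au2. C1 carries a methyl group, and C4 is bonded to a benzene ring. The ring carbon next door bears the amine N3, and further round the same ring sits a sulfonyl group, whose nitrogen carries a nitrobenzoyl group. That whole sulfonyl arm stays untouched from start to end. In the end drawing, the new ring runs through C4, C1, N3 and the benzene carbons, which gives an indole skeleton. Au2 sits on C4 there, and N3 keeps its hydrogens and carries a formal plus. The whole is a singly charged cation, taken without a counterion.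

Note to self: the drawing gives connections and leaves the geometry open, so here are my questions. How far apart are C1 and N3 at the saddle, and how far does that new bond still have to travel? C1-N3 runs from 2.29 Å in the transition state to 1.53 Å in the product form. When does gold let go of C1, and how firmly does it settle onto C4? At the saddle point Au2-C1 is 2.90 Å; it is 2.31 Å in the reactant form and 3.16 Å in the product form. Au2-C4 is 2.30 Å in the reactant form, 2.11 Å at the transition state and 2.07 Å in the product form. What happens to the link between the alkyne carbons? C4-C1 passes from 1.22 Å in the reactant form to 1.26 Å in the transition state and to 1.33 Å in the product form. What angle does gold make with that link? The angle Au2-C4-C1 moves from 75° in the reactant form to 116° at the saddle and to 136° in the product form. And what angle does the phosphine keep across the gold? The angle P5-Au2-C4 is 166° at the saddle point and 168° in the product form.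

On to the energies. OrbMol v2 imitates ωB97M-V/def2-TZVPD; a small network trained at that level on similar steps corrected the electronic energies. Zero-point energy is left out of the electronic energies. Gas-phase electronic energy is meant, counted from the first minimum. The path to the ring passes over a saddle point 18.1 kcal/mol above the start. A single starting conformer underlies the barrier. Counted from the start, the final form is 1.0 kcal/mol higher. This is a single step of the cycle, from a complex taken as formed.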